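A: In `N#CC[C:9]1=[CH:4][C@H:2]([SiH3:1])[CH:6]=[CH:8]1>>N#CC[C:9]1=[CH:8][C@@H:6]([SiH3:1])[CH:2]=[CH:4]1`, Si1-C6 has to form and Si1-C2 has to break.

B: That moves the silyl group from C2 to C6. Are those two carbons neighbours in the ring?

A: They are, joined on both sides of the arrow. The drawn ring has five carbons. It runs C2, C4, C9, C8, C6 and back to C2. The cyanomethyl chain stands on C9 on both sides, and C9 carries no hydrogen. C4 and C8 carry one hydrogen each on both sides.

B: What becomes of the ring bonds?

A: On the left the double bonds are C9-C4 and C6-C8. On the right they are C8-C9 and C2-C4. So C2-C4 and C8-C9 rise to double bonds, while C6-C8 and C9-C4 drop to single bonds.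

B: Then each side has two ring double bonds, with C2 on the left and C6 on the right as the ring atom outside them. On the left C2 carries the silyl group and a hydrogen; on the right C6 does. Si1 keeps its three hydrogens and is joined to one ring carbon on each side.

A: The step drawn here, read from left to right, is a [1,5]-sigmatropic shift of a silyl group around a cyclopentadiene ring.

B: Which bonds do we watch along the path?

A: Si1-C2 and Si1-C6, the two that are drawn as breaking and forming. The bond orders are of Wiberg's kind, in the IAO basis. Energies are given in electronic energy at B3LYP-D3(BJ)/def2-SVP in the gas phase, unless something else is named, and a barrier is counted from the minimum at the reactant end of the path.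

B: Where does Si1 stand between C2 and C6 on the reactant side of the transition state?

A: At 25% of the stretch of the path in which the bonds change the electronic energy at B3LYP-D3(BJ)/def2-SVP in the gas phase is 7.5 kcal/mol above the minimum at the reactant end of the path, with Si1-C6 at 2.41 Å (bond order 0.14), Si1-C2 at 1.99 Å (0.70).

B: Where does the transition state lie?

A: The transition state comes at 50% of the stretch of the path in which the bonds change. Judged by how far the bond changes have come, the transition state is central.

B: How high does it stand?

A: The calculation gives a 14.0 kcal/mol barrier in electronic energy above the minimum at the reactant end of the path at B3LYP-D3(BJ)/def2-SVP in the gas phase. Beside it stands a 12.7 kcal/mol barrier in electronic energy above the minimum at the reactant end of the path at ωB97M-V/def2-TZVP//B3LYP-D3(BJ)/def2-SVP in the gas phase.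

B: Do Si1-C6 and Si1-C2 change together or one after the other?

A: Si1-C6 is half changed at 50% of the stretch of the path in which the bonds change. Si1-C2 is half changed at 50% of that stretch.

B: Does the path break into separate stages?

A: The path has a single stage.

B: Where does Si1 stand between C2 and C6 on the other side of the transition state?

A: At 75% of the stretch of the path in which the bonds change the electronic energy at B3LYP-D3(BJ)/def2-SVP in the gas phase is 7.6 kcal/mol above the minimum at the reactant end of the path, with Si1-C6 at 1.99 Å (bond order 0.70), Si1-C2 at 2.41 Å (0.14). The point at 75% of that stretch is not the path's end: its energy stands 7.6 kcal/mol above the minimum at the product end of the path. The step carries a 0.0 kcal/mol reaction energy in electronic energy between the minima at the two ends of the path at B3LYP-D3(BJ)/def2-SVP in the gas phase.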